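Faced with `c1cc(ccc1-c1c(C)nn2c1nc(c[c:1]2[O-:9])-c1ncccn1)Cl.C[CH2:5][Br:4]>>Cc1nn2c(c1-c1ccc(cc1)Cl)nc(c[c:1]2[O:9][CH2:5]C)-c1ncccn1.[Br-:4]`, the forecaster pictured O9 attacking C5 from the side opposite Br4. What happens here is a displacement of halide from an alkyl halide by an aryloxide. Before anything else, a sceptic asks what the drawing settles. O9 carries the formal negative charge and is bonded to C1, while C5 bears Br4 and a methyl group. Two bonds are at stake: O9-C5 forms and C5-Br4 breaks.

What has to be known about O9 as a nucleophile? The forecaster judged it a poor one for an oxygen anion. The forecaster reasoned that its charge would be spread through C1 into the fused bicyclic ring, with help from the ring nitrogens and the pyrimidinyl group. Much of that spreading should be given up as O9 bonds to C5. The forecaster reasoned that so stable an anion would leave only a small driving force. The methyl group on C5 was thought to add a small penalty. The forecaster concluded that these effects would push the barrier up.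

And what of the two bonds at the transition state? The forecaster expected a weak nucleophile and a small driving force to stretch C5-Br4 well past its normal length. It expected O9-C5 to be long compared with its final length.

The first thing to settle is how high the barrier stands. A neural network potential named OrbMol v2 supplied the structures and energies. Barriers start from the complex of both partners, in gas-phase electronic energy, if nothing else is said. The step has a 23.0 kcal/mol barrier. The blind forecast of 18.0 kcal/mol for the barrier turned out 5.0 kcal/mol too low. The path started from one initial conformer.

The next question is how strongly the atoms at the reacting centre are bound to one another at the transition state. GFN2-xTB supplied both the charges and the Wiberg bond orders. The saddle point shows a bond order of 0.36 for O9-C5 at the saddle, a bond order of 0.43 for C5-Br4 and a bond order of 1.40 for C1-O9.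

Those figures say nothing directly about distances, so each distance has to be asked for on its own, beginning with the carbon-bromine bond. The optimised structures have C5-Br4 of length 1.98 Å at the reactant end and a C5-Br4 distance of 2.61 Å at the saddle point. The guess of 2.35 Å for C5-Br4 ended up 0.26 Å too short.

What remains is the carbon-oxygen bond that forms. The calculation pairs an O9-C5 distance of 1.49 Å at the path's product end with O9-C5 of length 1.94 Å in the transition structure. The forecast of 2.00 Å for O9-C5 lay 0.06 Å too long. The potential imitates ωB97M-V/def2-TZVPD.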